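Which groups sit on the reacting atoms in `O=[C:4]=[CH:9]Cl.COC(=O)[CH:3]=[O:2]>>COC(=O)[C@@H:3]1[C@@H:9](Cl)[C:4](=O)[O:2]1`? C4 is the central carbon of a ketene: it carries a terminal oxygen by a double bond, and a further double bond joins it to C9. C9 bears one hydrogen and the chlorine. The other reactant is methyl glyoxylate. Its aldehyde carbon, C3, bears one hydrogen, is double-bonded to O2 and stands next to the carbonyl carbon of the methyl ester group.

Which bonds have to change to reach the product? Two bonds form. C9-C3 forms and joins the chlorine-bearing carbon to the aldehyde carbon. C4-O2 forms and joins the central carbon of the ketene to the aldehyde oxygen. C9-C4 drops to a single bond. C3-O2 drops to a single bond as well. None of the bonds inside the ester group changes, and the chlorine stays on its carbon.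

What does the product look like as drawn? It holds a four-membered ring of three carbons and one oxygen. Around that ring, C3 is bonded to O2 and C9, and C4 is bonded to C9 and O2. O2 now stands between two carbons as the ring oxygen of a cyclic ester, while the terminal oxygen of the ketene remains outside the ring as the carbonyl oxygen on C4. C3 carries the methyl ester group and one hydrogen, and C9 carries the chlorine and one hydrogen. Each of these two carbons now has four different substituents, and each is drawn with a defined configuration.

How high is the barrier of this step? No structure was relaxed in a solvent: each number there rests on single points at the gas-phase geometries and is set against the gas phase; energies are electronic, at B3LYP-D3(BJ)/def2-SVP, the barrier counted from the complex of the two partners; 0.5 kcal/mol or less counts as about the same. The calculation gives a barrier of 19.5 kcal/mol in the gas phase. For acetonitrile, the conductor-like model lowers the barrier by 0.7 kcal/mol; SMD lowers it by 1.9 kcal/mol. For toluene, the conductor-like model lowers the barrier by 0.4 kcal/mol; SMD lowers it by 1.4 kcal/mol: the first counts as about the same as in the gas phase. Acetonitrile and toluene leave the barrier about where the other does, 0.3 kcal/mol apart, both in the conductor-like model.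

The charges are IAO charges. The labelled atoms are C4 and C9 of the ketene and C3 and O2 of the aldehyde group as drawn: C9-C3 and C4-O2 form at them, and C9-C4 and C3-O2 drop to single bonds. The labelled atoms bear about as much charge, whatever its sign, at the transition state as at the reactant end of the path. Of every 100 steps computed alike whose labelled atoms bear about as much charge, signs aside, at the transition state, acetonitrile in the conductor-like model lowers the barrier in 51, leaves it about the same in 33 and raises it in 16: this step is one of the 51 with the lower barrier; in SMD acetonitrile lowers this step's barrier.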